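Study notes, one swapped group. Structures first. The nitro member as drawn: `C/[N+:7]([CH2-:1])=[CH:9]/[C:4](C)=O.C/[CH:6]=[CH:3]/[N+](=O)[O-]>>C[N:7]1[CH2:1][C@H:6](C)[C@@H:3]([N+](=O)[O-])[C@@H:9]1[C:4](C)=O`. The methyl member as drawn: `C/[N+:7]([CH2-:1])=[CH:9]/[C:4](C)=O.C/[CH:3]=[CH:6]/C>>C[N:7]1[CH2:1][C@@H:6](C)[C@H:3](C)[C@H:9]1[C:4](C)=O`. Both share the same dipole: an acetyl group on C9, a methyl group on N7, and a methylene end at C1. Both alkenes carry a methyl group on C6. The one change is the group on C3: nitro in one member, methyl in the other. The new bonds are C9-C3 and C1-C6, and the varied group sits directly on C3, an atom that gains a bond.

The forecaster reasoned that the barrier would hang mainly on how well the alkene accepts electron density from the dipole. It thought the methyl groups would push electrons and give the dipole nothing to attack. It reasoned that the nitro group would lower the alkene's empty orbital and polarize the double bond. The forecaster expected the nitro member to have the lower barrier and guessed a size for the gap.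

What follows is electronic energy at ωB97M-V/def2-TZVP on geometries from B3LYP-D3(BJ)/def2-SVP in the gas phase, with each barrier counted from the separated molecules, wherever nothing else is named. Taking the ordering of the two barriers: the blind forecast that the nitro member would have the lower barrier holds: the barrier in electronic energy above the separated molecules at ωB97M-V/def2-TZVP//B3LYP-D3(BJ)/def2-SVP in the gas phase for the nitro member, -2.9 kcal/mol, is lower than that for the methyl member, 8.1 kcal/mol. The blind forecast of 10.0 kcal/mol for the gap by which the nitro member would lie below the other, both barriers taken in electronic energy above the separated molecules at ωB97M-V/def2-TZVP//B3LYP-D3(BJ)/def2-SVP in the gas phase, came out 1.0 kcal/mol too small, which counts as a hit. Set as one difference, the barrier in electronic energy above the separated molecules at ωB97M-V/def2-TZVP//B3LYP-D3(BJ)/def2-SVP in the gas phase of the nitro member lies 11.0 kcal/mol below that of the methyl member.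

Now each transition state, bond by bond. The varied group sits on C3. The bond to ask about is C9-C3, then C1-C6. By bond order is meant the Wiberg bond order in the IAO basis, by charge the IAO charge, at B3LYP-D3(BJ)/def2-SVP. For the nitro member, C1-C6 is further along than C9-C3 at the transition state of the nitro member. Along the path, the transition state is early in both members. The mean share of their change in bond order that the two forming bonds have made at the transition state of the methyl member, 31%, is larger than that at the transition state of the nitro member, 23%. How evenly do the two bonds change? The synchronicity at the transition state of the nitro member, 0.55, is smaller than that at the transition state of the methyl member, 0.77.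

Where does the step end? The reaction energy in electronic energy between the separate, relaxed molecules of the two sides at ωB97M-V/def2-TZVP//B3LYP-D3(BJ)/def2-SVP in the gas phase for the methyl member, -56.7 kcal/mol, and that for the nitro member, -56.4 kcal/mol, are about the same.

Then the charges on the reacting carbons. The two members are about the same in the charge on C1 and the charge on C3, all at the transition state. The atom to look at now is C6, bonded to C3 in both alkenes. The charge on C6 at the transition state of the methyl member, -0.15 e, is more negative than that at the transition state of the nitro member, -0.11 e. Does the charge on C6 go along with the barrier in this pair?

In this pair the lower barrier in electronic energy above the separated molecules at ωB97M-V/def2-TZVP//B3LYP-D3(BJ)/def2-SVP in the gas phase goes with the less negative charge on C6 at the transition state.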